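The forecaster saw only the drawn structures, the list of changing bonds, the level and the medium; no length, bond order or energy of the calculation was available to it. The reactant is `CCNC(C)O`, labelled `C[CH2:4][NH:5][CH:1](O)[CH3:9]`. Nitrogen N5 carries on one side the ethyl carbon C4 with its hydrogen H4, and on the other side the carbinol carbon C1, which bears a hydroxyl group and the methyl carbon C9. In the step, written `C[CH2:4][NH:5][CH:1](O)[CH3:9]>>C/[CH:4]=[NH+:5]/[CH-:1]O.[CH4:9]`, the bond C1-C9 breaks, the bond C4-H4 breaks, and the bond C9-H4 forms. The methyl group thus leaves as methane, `[CH4:9]`, and the remaining fragment is `C/[CH:4]=[NH+:5]/[CH-:1]O`, drawn with a positive formal charge on N5 and a negative one on C1. The reacting atoms C4, N5, C1, C9 and H4 make up a ring of five atoms at the transition state.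

The forecaster reasoned that a hydrogen transfer across five centres would have poor orbital overlap. It reasoned that nothing in the molecule would make the methyl carbon a good leaving group. Anionic or radical character was expected to build up on C9 while the carbon-carbon bond stretched, and the hydrogen was expected to arrive only afterwards to quench it. The forecaster judged the charge-separated product to be poorly stabilised, and it thought that the hydroxyl group would give the carbanion only weak support. From this the forecaster concluded that the step would cost much energy overall and that the transition state should therefore look like the products. The carbon-carbon bond was expected to be largely broken there, and the new bond to hydrogen was expected to be on its way yet still stretched beyond a normal bond. For the barrier, the forecaster argued that the cost should lie near that of breaking a carbon-carbon single bond homolytically, and that the accompanying hydrogen delivery would reduce it only somewhat.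

The geometry of the saddle point comes first. For the bond that ties the methyl group to the carbinol carbon, the optimised structures show a C1-C9 distance of 1.53 Å at the reactant end of the path and a C1-C9 distance of 2.47 Å at the transition state. On this separation, the forecast of 2.25 Å for C1-C9 was 0.22 Å too short. The hydrogen sits between its two carbon partners: the bond that gives it up starts from a C4-H4 distance of 1.11 Å at the reactant end of the path and stands at a C4-H4 distance of 1.40 Å at the transition state. The bond that receives it has a C9-H4 distance of 1.43 Å, on the way to a C9-H4 distance of 1.10 Å at the product end of the path. The blind forecast of 1.45 Å for C9-H4 at the transition state was 0.02 Å too long, which counts as a hit. The saddle point has a single imaginary frequency of 1470i cm-1, and of the stretching of the three forming and breaking bonds in the imaginary mode, C9-H4 makes up 53%; further, of the stretching of the three forming and breaking bonds in the imaginary mode, C4-H4 makes up 46%, while of the stretching of the three forming and breaking bonds in the imaginary mode, C1-C9 makes up 0%.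

The question of energy needs a convention: barriers are counted from the minimum at the reactant end of the path; unless something else is named they are given in electronic energy, in the gas phase, at ωB97M-V/def2-TZVP//B3LYP-D3(BJ)/def2-SVP. With two other functionals on the same geometries, the calculation finds an 81.9 kcal/mol barrier in electronic energy above the minimum at the reactant end of the path at B3LYP-D3(BJ)/def2-SVP in the gas phase. It also finds a 90.2 kcal/mol barrier in electronic energy above the minimum at the reactant end of the path at M06-2X/def2-TZVP//B3LYP-D3(BJ)/def2-SVP in the gas phase. The reference value is a 90.6 kcal/mol barrier in electronic energy above the minimum at the reactant end of the path at ωB97M-V/def2-TZVP//B3LYP-D3(BJ)/def2-SVP in the gas phase. As to this height, the blind forecast of 88.0 kcal/mol for the barrier in electronic energy above the minimum at the reactant end of the path at ωB97M-V/def2-TZVP//B3LYP-D3(BJ)/def2-SVP in the gas phase was 2.6 kcal/mol too low. The methane and the charge-separated fragment lie at a reaction energy in electronic energy between the minima at the two ends of the path at ωB97M-V/def2-TZVP//B3LYP-D3(BJ)/def2-SVP in the gas phase that comes to 61.3 kcal/mol.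

What remains is how far the bonds have come at the saddle point. A definition is required here: by bond order is meant the Wiberg bond order in the IAO basis, by charge the IAO charge, at B3LYP-D3(BJ)/def2-SVP. In these terms C1-C9 has covered 70% of the way to its product bond order at the transition state. For the two bonds to the hydrogen, C9-H4 has covered 50% of the way to its product bond order, and C4-H4 has covered 49% of the way to its product bond order. Over the set, the three forming and breaking bonds have made 56% of their change in bond order on average. Regarding the place of the saddle point between the two ends, the blind forecast that the transition state would be late does not hold: this is a central transition state.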